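As drawn, the methyl member is `C[N+:6](=[CH2:9])[CH2-:1].C[CH:3]=[CH2:7]>>C[N:6]1[CH2:9][CH2:7][C@@H:3](C)[CH2:1]1`. The dipole `[CH2:9]=[N+:6]([CH2-:1])C` is common to both members: N6 stands at its middle and bears a methyl group, while its two ends, C1 and C9, carry hydrogens alone. The alkene partner is `[CH2:7]=[CH:3]C` in one member and `[CH2:7]=[CH:3]OC(=O)OC` in the other. In both alkenes C7 is an unsubstituted methylene end. The one group that varies sits directly on C3, with carbon attached in the methyl member and oxygen attached in the methoxycarbonyloxy member. C3 is itself an atom that gains a bond. C9-C7 and C1-C3 are the two new bonds, and a ring of five atoms closes. The double bonds C9-N6 and C7-C3 each drop to a single bond.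

The forecaster reasoned that the rate should hang mainly on how well the alkene accepts electron density at its termini. It thought that the methyl group would be a weak donor and would make the alkene a slightly poorer partner for the dipole. The forecaster judged that the oxygen on C3 should share its lone pair with the carbonyl of the carbonate. It reasoned that the inductive pull of that group would remain and would lower the vacant orbital of the alkene. The forecaster expected the methoxycarbonyloxy member to have the lower barrier and guessed the size of the gap.

Unless the sentence names something else, read every energy as electronic energy at ωB97M-V/def2-TZVP on geometries from B3LYP-D3(BJ)/def2-SVP in the gas phase and every barrier as measured from the separated molecules. The blind forecast that the methoxycarbonyloxy member would have the lower barrier holds: the barrier in electronic energy above the separated molecules at ωB97M-V/def2-TZVP//B3LYP-D3(BJ)/def2-SVP in the gas phase for the methoxycarbonyloxy member, -1.8 kcal/mol, is lower than that for the methyl member, 0.1 kcal/mol. On the size of the effect, the blind forecast of 1.5 kcal/mol for the gap by which the methoxycarbonyloxy member would lie below the other, both barriers taken in electronic energy above the separated molecules at ωB97M-V/def2-TZVP//B3LYP-D3(BJ)/def2-SVP in the gas phase, came out 0.4 kcal/mol too small, which counts as a hit. Read from one member to the other, the barrier in electronic energy above the separated molecules at ωB97M-V/def2-TZVP//B3LYP-D3(BJ)/def2-SVP in the gas phase of the methoxycarbonyloxy member lies 1.9 kcal/mol below that of the methyl member.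

Both transition states are exo, with the reacting atoms in a ring of five. At these structures, the bond orders are of Wiberg's kind, in the IAO basis and the charges are IAO charges, at B3LYP-D3(BJ)/def2-SVP. The varied group stands on C3. The next bond to ask about is C1-C3, beside C9-C7 at the methylene end. At the transition state of the methyl member, C9-C7 and C1-C3 are about equally far along, and at the transition state of the methoxycarbonyloxy member, C9-C7 and C1-C3 are about equally far along. The transition state is early in both members. The two members are about the same in the mean share of their change in bond order that the two forming bonds have made, the charge on C9, the charge on C1 and the synchronicity, all at the transition state.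

The atom that bears the group comes next. At this carbon, the charge on C3 at the transition state of the methyl member, -0.15 e, is more negative than that at the transition state of the methoxycarbonyloxy member, 0.01 e. At the other alkene carbon the calculation places -0.32 e on C7 at the transition state of the methyl member and -0.34 e on C7 at the transition state of the methoxycarbonyloxy member.

At the end of the step, the reaction energy in electronic energy between the separate, relaxed molecules of the two sides at ωB97M-V/def2-TZVP//B3LYP-D3(BJ)/def2-SVP in the gas phase for the methyl member, -73.4 kcal/mol, is higher than that for the methoxycarbonyloxy member, -75.8 kcal/mol. For the level that supplied the geometries, the barrier in electronic energy above the separated molecules at B3LYP-D3(BJ)/def2-SVP in the gas phase for the methyl member, -2.7 kcal/mol, is higher than that for the methoxycarbonyloxy member, -4.9 kcal/mol.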